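`COC(=O)c1ccc(/[N:1]=[CH:5]/[C:2](C(=O)OC)=[N+:9]=[N-:3])cc1`

The bond to make is N1-N3, between the imine nitrogen and the end nitrogen of the diazo group, and the labelled drawing carries both atoms: `COC(=O)c1ccc(/[N:1]=[CH:5]/[C:2](C(=O)OC)=[N+:9]=[N-:3])cc1>>COC(=O)c1ccc(-[n:1]2[cH:5][c:2](C(=O)OC)[n:9][n:3]2)cc1`

The step drawn here, read from left to right, is a ring closure of an alpha-diazoimine to a 1,2,3-triazole.

On the left stands an open-chain molecule. N1 is the nitrogen of an imine: it carries a benzene ring and has a double bond to C5, a carbon that bears one hydrogen. C5 is joined by a single bond to C2, the diazo carbon. C2 also carries a methyl ester group, and its diazo unit runs on through N9, which has the formal plus charge, to N3, which has the formal minus charge, at the free end of the chain. The benzene ring on N1 has a second methyl ester group, para to N1.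

The molecule on the right holds a five-membered ring of three nitrogens and two carbons, and no atom in it has a formal charge. The new bond N1-N3 closes that ring by joining the two ends of the chain. No bond between atoms is lost outright, and the two sides are isomers. With the ring written in alternating single and double bonds, N1-C5 and C2-N9 drop to single bonds and C5-C2 rises to a double bond. N3 and N9 bear no substituent in the ring. C5, with its hydrogen, lies between N1 and C2, the two ring atoms that bear substituents.

One set of geometries, optimised at B3LYP-D3(BJ)/def2-SVP, serves both levels; a reaction energy is the difference between the reactant and the product, each at its lowest located minimum; electronic energies in the gas phase are used throughout. From B3LYP-D3(BJ)/def2-SVP to B3LYP-D3(BJ)/def2-TZVP this step's reaction energy goes from -13.0 kcal/mol to -10.9 kcal/mol: a shift of +2.1 kcal/mol. Within the class, over 92 counted steps, the median shift is +2.3 kcal/mol, with eight of ten between +1.9 kcal/mol and +2.8 kcal/mol; this step, one of those counted, lies inside that span. On a further step of the class, the class's rule gives its reaction energy at B3LYP-D3(BJ)/def2-TZVP as the one at B3LYP-D3(BJ)/def2-SVP plus 2.3 kcal/mol, allowing 0.5 kcal/mol, as far as that span reaches from the median; it is the shift's spread that the margin measures: how near either level comes to the true value is another matter. This step by the rule: -13.0 kcal/mol plus 2.3 kcal/mol comes to -10.7 kcal/mol, where B3LYP-D3(BJ)/def2-TZVP gives -10.9 kcal/mol, 0.2 kcal/mol away, inside the margin.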